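In `CC(C)(C)[C@H:3]1[CH:9]=[C:2](C)[O:4]1>>CC(C)(C)/[CH:3]=[CH:9]\[C:2](C)=[O:4]` the bond to be broken is O4-C3. As drawn, from left to right, this step is a four-electron ring opening of a 2H-oxete. The reactant is a four-membered ring of C3, C9, C2 and O4, with a double bond between C9 and C2. C3 is a stereocentre bearing a tert-butyl group and a hydrogen, C9 bears a hydrogen, and C2 bears a methyl group. The ring opens to a chain. O4-C2 rises to a double bond, which makes C2 a ketone carbon. C2-C9 drops to a single bond. C9-C3 rises to a double bond, and the stereocentre at C3 is lost. The product is an open-chain enone, drawn with the tert-butyl group on C3 and the acetyl group on C9 cis to each other. A barrier is counted from the reactant at its lowest located minimum; one level serves throughout, B3LYP-D3(BJ)/def2-SVP, and the energies are electronic; no structure was relaxed in a solvent model: each such model acts on the gas-phase geometries as they are. From the gas phase to a conductor-like polarizable continuum model of toluene this step's barrier goes from 28.5 kcal/mol to 27.7 kcal/mol: a change of -0.8 kcal/mol. Looking at all 318 counted steps of this class, a median shift of -0.9 kcal/mol is found, and a span of -1.3 kcal/mol to -0.4 kcal/mol for eight of ten; this step belongs to those counted and lies within that span. For a further step that belongs to this class, to get the barrier in the conductor-like model of toluene, take 0.9 kcal/mol off the one in the gas phase; the margin on that is 0.5 kcal/mol (so far does the span reach from its median); the margin is on the shift alone, not on how true the continuum model is; more than half of the median shift is margin here (0.5 kcal/mol of 0.9 kcal/mol): the direction carries to a further step, the size much less so. Worked through for this step, 28.5 kcal/mol less 0.9 kcal/mol equals 27.6 kcal/mol; the barrier computed in the conductor-like model of toluene is 27.7 kcal/mol; the gap, 0.1 kcal/mol, lies inside the margin; had nothing been taken off, 0.8 kcal/mol would lie between the two.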